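`O=c1o[cH:9][cH:1][cH:5][cH:8]1.c1ccc(C[CH:7]=[CH2:3])cc1>>O=C1O[C@H:9]2[CH:1]=[CH:5][C@@H:8]1[C@H:7](Cc1ccccc1)[CH2:3]2`

`O=c1o[cH:9][cH:1][cH:5][cH:8]1.Cc1ccc([CH:7]=[CH2:3])cc1>>Cc1ccc([C@H:7]2[C@@H:8]3C(=O)O[C@@H:9]([CH:1]=[CH:5]3)[CH2:3]2)cc1`

The two reactions drawn here belong to one class: read from left to right, each is a Diels-Alder reaction of a 2-pyrone with an alkene.

The single change between the two drawings is the group on C7: the benzyl member carries a benzyl group there, the 4-methylphenyl member a 4-methylphenyl group. Both members use the same pyrone, a six-membered ring of five carbons and one oxygen, with a carbonyl group on the ring carbon beside that oxygen and two carbon-carbon double bonds drawn in the rest of the ring. In the labels, C9 is the ring carbon bonded to the ring oxygen, C8 is the ring carbon bonded to the carbonyl carbon, and C1 and C5 lie between them. The alkene has its double bond between C7 and C3, with C3 a methylene end. In the benzyl member the alkene is allylbenzene: a methylene unit stands between C7 and a phenyl ring. In the 4-methylphenyl member C7 is bonded directly to a benzene ring, whose methyl group stands opposite that bond. Either way the group sits on an atom that takes on a new bond.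

In both members two bonds form, C8-C7 and C9-C3, and none breaks. C7-C3, C1-C9 and C8-C5 each drop to a single bond, and C5-C1 rises to a double bond. Each product is a bridged bicyclic lactone with C8 and C9 as bridgeheads, joined by three two-atom bridges: the ester link, C1 and C5, and C7 and C3.

The geometries come from B3LYP-D3(BJ)/def2-SVP for both levels; which barrier is the lower is said only for gaps over 1.0 kcal/mol; every barrier below is an electronic energy in the gas phase; the two barriers have one kind of zero: the separated molecules.

At B3LYP-D3(BJ)/def2-SVP the barrier is 16.4 kcal/mol for the benzyl member and 13.3 kcal/mol for the 4-methylphenyl member; between the two lies a gap of 3.1 kcal/mol, the 4-methylphenyl member being the lower.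

For the benzyl member the barrier at ωB97M-V/def2-TZVP is 20.6 kcal/mol, for the 4-methylphenyl member it is 18.0 kcal/mol: the 4-methylphenyl member has the lower one, by 2.6 kcal/mol.

Set against B3LYP-D3(BJ)/def2-SVP, ωB97M-V/def2-TZVP moves the benzyl member's barrier by +4.2 kcal/mol and the 4-methylphenyl member's by +4.7 kcal/mol; the gap, the 4-methylphenyl member's barrier less the benzyl member's, goes from -3.1 kcal/mol to -2.6 kcal/mol: a move of 0.5 kcal/mol.

Among 178 counted pairs that 125 reactions of the class form, a barrier's move has a median size of 4.4 kcal/mol, a gap's move one of 0.5 kcal/mol, and eight of ten gaps move by no more than 1.1 kcal/mol; of the 128 pairs whose gap is called at B3LYP-D3(BJ)/def2-SVP, the order is kept at ωB97M-V/def2-TZVP by 114, turned round by 1 and too close to call for 13; this pair is among those counted.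

If a further pair of this class is in question, the gap at B3LYP-D3(BJ)/def2-SVP carries over to ωB97M-V/def2-TZVP as it is, within 1.1 kcal/mol in eight cases of ten; against a gap's 0.5 kcal/mol, a barrier's own median move is 4.4 kcal/mol: twice as much or more; these numbers are on the change of level alone, not on how true either level is.

With 0.5 kcal/mol, the move of this pair's gap lies within the 1.1 kcal/mol that eight of ten keep; the order of the two holds, with the 4-methylphenyl member the lower at B3LYP-D3(BJ)/def2-SVP as at ωB97M-V/def2-TZVP.

How often such an estimate holds was counted on some computed cases of the class; for further cases it may hold less often.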